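Which bonds have to be made and broken in `C[B:1](C)[CH2:2]/[CH:3]=[CH:5]/c1cccc(Cl)c1>>C[B:1](C)[C@H:5](c1cccc(Cl)c1)[CH:3]=[CH2:2]`?

The bond to make is B1-C5, and the bond to break is B1-C2. As drawn, from left to right, this step is a 1,3-borotropic shift of an allylboron compound. The molecule on the left has boron B1 carrying two methyl groups and the methylene carbon C2. C2 is joined to C3, which bears one hydrogen, and C3 is joined by a double bond to C5. C5 carries one hydrogen and a phenyl ring with a chlorine in the meta position, and the double bond is drawn trans. The molecule on the right is an isomer of the one on the left. There B1 sits on C5, which has four different partners: B1, C3, a hydrogen and the chlorophenyl ring, and C5 is drawn as a stereocentre with one definite configuration. C3 is joined by a double bond to C2, a methylene end. B1 passes from C2 to C5. C2-C3 rises to a double bond, and C3-C5 drops to a single bond. On the left the ring is attached to a carbon of the double bond; on the right it is attached to the carbon that bears boron, and that carbon carries the vinyl group.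

Electronic energies in the gas phase are used throughout; one set of geometries, optimised at B3LYP-D3(BJ)/def2-SVP, serves both levels; reaction energies are differences between the reactant and the product, each at its lowest located minimum. At B3LYP/def2-SVP this step's reaction energy is 8.6 kcal/mol; at B3LYP-D3(BJ)/def2-SVP it is 5.7 kcal/mol, a shift of -2.9 kcal/mol. For this class (211 counted steps), the shift has its median at -1.9 kcal/mol; -2.9 kcal/mol to -0.8 kcal/mol holds eight of ten; this step, one of those counted, lies at the lower end of that span. For a further step in this class, the estimate of the reaction energy at B3LYP-D3(BJ)/def2-SVP is the value at B3LYP/def2-SVP less 1.9 kcal/mol, usually to within 1.1 kcal/mol, as far as that span reaches from the median; such a margin covers the move from one level to the other and says nothing of the error left at the second. This step by the rule: 8.6 kcal/mol less 1.9 kcal/mol comes to 6.7 kcal/mol, against 5.7 kcal/mol at B3LYP-D3(BJ)/def2-SVP, 1.0 kcal/mol away, inside the margin.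

How often such an estimate holds was counted on some computed cases of the class; for further cases it may hold less often.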